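`CC[C@@:4]1(c2ccccc2OC)[CH2:3][C:9](=O)[O:6]1`

The bonds that change are C3-C4, O6-C9, C3-C9 and C4-O6, all four labelled in `CC[C@@:4]1(c2ccccc2OC)[CH2:3][C:9](=O)[O:6]1>>CC[C:4](c1ccccc1OC)=[O:6].O=[C:9]=[CH2:3]`. C3-C4 breaks and O6-C9 breaks. C3-C9 rises to a double bond, and C4-O6 rises to a double bond. The drawn ring has four atoms, C4, C3, C9 and O6, and the two breaking bonds are opposite edges of it. C4 carries an ethyl group and an ortho-methoxyphenyl group, and C9 carries the carbonyl oxygen. C3 and C9 make up `C=C=O`, while C4 and O6 stay in `CCC(=O)c1ccccc1OC`.

As drawn, from left to right, this step is a [2+2] cycloreversion of a beta-lactone to a ketene and a carbonyl compound.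

The saddle point and the minima on both sides were optimised at B3LYP-D3(BJ)/def2-SVP. Every other level here is a single point on those geometries. Three things are open. How high is the saddle point at the level that located it? What does each of the five other levels make of those geometries? And by how much does each differ from the geometry's own level?

The level is B3LYP-D3(BJ)/def2-SVP in the gas phase and the energies are given in electronic energy, unless something else is named; a barrier is counted from the reactant at its lowest located minimum. Starting where the geometries were made, the step carries a barrier of 48.5 kcal/mol in electronic energy above the reactant at its lowest located minimum at B3LYP-D3(BJ)/def2-SVP in the gas phase. The first single point puts the step at a barrier of 48.6 kcal/mol in electronic energy above the reactant at its lowest located minimum at B3LYP/6-31G(d)//B3LYP-D3(BJ)/def2-SVP in the gas phase. Staying with that basis set, the calculation has a barrier of 48.5 kcal/mol in electronic energy above the reactant at its lowest located minimum at B3LYP-D3(BJ)/6-31G(d)//B3LYP-D3(BJ)/def2-SVP in the gas phase. Another functional and another basis set bring a barrier of 52.2 kcal/mol in electronic energy above the reactant at its lowest located minimum at PBE0-D3(BJ)/def2-TZVP//B3LYP-D3(BJ)/def2-SVP in the gas phase. The remaining two single points show a barrier of 56.2 kcal/mol in electronic energy above the reactant at its lowest located minimum at ωB97M-V/def2-TZVP//B3LYP-D3(BJ)/def2-SVP in the gas phase and a barrier of 56.7 kcal/mol in electronic energy above the reactant at its lowest located minimum at ωB97X-D/6-311+G(d,p)//B3LYP-D3(BJ)/def2-SVP in the gas phase.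

Now the other end of the step, the two products against the lactone, in the same order of levels. The starting entry is a 28.5 kcal/mol reaction energy in electronic energy between the separate, relaxed molecules of the two sides at B3LYP-D3(BJ)/def2-SVP in the gas phase. Then come a 23.4 kcal/mol reaction energy in electronic energy between the separate, relaxed molecules of the two sides at B3LYP/6-31G(d)//B3LYP-D3(BJ)/def2-SVP in the gas phase and a 29.9 kcal/mol reaction energy in electronic energy between the separate, relaxed molecules of the two sides at B3LYP-D3(BJ)/6-31G(d)//B3LYP-D3(BJ)/def2-SVP in the gas phase. Next stands a 32.5 kcal/mol reaction energy in electronic energy between the separate, relaxed molecules of the two sides at PBE0-D3(BJ)/def2-TZVP//B3LYP-D3(BJ)/def2-SVP in the gas phase. The closing pair is a 30.6 kcal/mol reaction energy in electronic energy between the separate, relaxed molecules of the two sides at ωB97M-V/def2-TZVP//B3LYP-D3(BJ)/def2-SVP in the gas phase and a 30.2 kcal/mol reaction energy in electronic energy between the separate, relaxed molecules of the two sides at ωB97X-D/6-311+G(d,p)//B3LYP-D3(BJ)/def2-SVP in the gas phase.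

Back to the saddle point, for the shifts against the geometry's own level, one single point at a time. To begin, going from B3LYP-D3(BJ)/def2-SVP to B3LYP/6-31G(d)//B3LYP-D3(BJ)/def2-SVP, in electronic energy in the gas phase, moves the barrier, counted from the reactant at its lowest located minimum, by 0.1 kcal/mol, which counts as about the same. Second, going from B3LYP-D3(BJ)/def2-SVP to B3LYP-D3(BJ)/6-31G(d)//B3LYP-D3(BJ)/def2-SVP, in electronic energy in the gas phase, moves the barrier, counted from the reactant at its lowest located minimum, by 0.0 kcal/mol, which counts as about the same. Third, going from B3LYP-D3(BJ)/def2-SVP to PBE0-D3(BJ)/def2-TZVP//B3LYP-D3(BJ)/def2-SVP, in electronic energy in the gas phase, raises the barrier, counted from the reactant at its lowest located minimum, by 3.7 kcal/mol. Fourth, going from B3LYP-D3(BJ)/def2-SVP to ωB97M-V/def2-TZVP//B3LYP-D3(BJ)/def2-SVP, in electronic energy in the gas phase, raises the barrier, counted from the reactant at its lowest located minimum, by 7.7 kcal/mol. Fifth, going from B3LYP-D3(BJ)/def2-SVP to ωB97X-D/6-311+G(d,p)//B3LYP-D3(BJ)/def2-SVP, in electronic energy in the gas phase, raises the barrier, counted from the reactant at its lowest located minimum, by 8.1 kcal/mol.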